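Student: Which bonds does each way of adding `CC#[N+][S-]` to `C=NC(F)(F)F` make, and how high is each barrier?

Tutor: Let us start from the structures, which are the same for both paths. The dipole is `C[C:4]#[N+:9][S-:5]`: C4 bears the methyl group and is triple-bonded to N9, which carries the formal positive charge, and S5 at the other end carries the formal negative charge. The partner is `FC(F)(F)[N:6]=[CH2:1]`: C1 is a methylene end, double-bonded to N6, and N6 bears the trifluoromethyl group. The dipole offers two ends, C4 and S5, and the partner offers two ends, C1 and N6. There are two ways to pair them, and that pairing is what differs between the paths.

One pairing is drawn here: `C[C:4]#[N+:9][S-:5].FC(F)(F)[N:6]=[CH2:1]>>C[C:4]1=[N:9][S:5][N:6](C(F)(F)F)[CH2:1]1`. The carbon to dipole carbon path: this way round is one of two ways in which these two partners could add; calculation alone does not settle which way such partners take in an experiment. On this route C4-C1 forms and S5-N6 forms. C1-N6 drops to a single bond. The product is `CC1=NSN(C(F)(F)F)C1`, with a five-membered ring.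

The other pairing is the carbon to dipole sulfur path: `C[C:4]#[N+:9][S-:5].FC(F)(F)[N:6]=[CH2:1]>>C[C:4]1=[N:9][S:5][CH2:1][N:6]1C(F)(F)F`. Here C4-N6 forms and S5-C1 forms, and N6-C1 drops to a single bond. Its product, `C[C:4]1=[N:9][S:5][CH2:1][N:6]1C(F)(F)F`, also has a five-membered ring. In this ring the methylene group is bonded to sulfur and to the nitrogen bearing the trifluoromethyl group, while in the other ring that nitrogen is bonded to sulfur. On both routes C4-N9, triple as drawn in the dipole, is a double bond in the ring.

Three questions stand open. How far apart are the reacting atoms at each transition state? How high is each barrier? And how do the charges on the reacting atoms differ between the two transition states?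

Before the answers, a word on terms: by bond order is meant the Wiberg bond order in the IAO basis, by charge the IAO charge, at B3LYP-D3(BJ)/def2-SVP.

Start with the carbon to dipole carbon path, where the calculation finds lengths of 2.08 Å for C4-C1 and 2.67 Å for S5-N6 at the transition state of the carbon to dipole carbon path. Turning to the carbon to dipole sulfur path, the optimised structure has lengths of 2.17 Å for C4-N6 and 2.51 Å for S5-C1 at the transition state of the carbon to dipole sulfur path. As for where these saddle points stand along their routes, the transition state is early in both paths.

Now the heights. What follows is electronic energy at ωB97M-V/def2-TZVP on geometries from B3LYP-D3(BJ)/def2-SVP in the gas phase wherever nothing else is named, with each barrier counted from the separated molecules. For the two saddle points, from the carbon to dipole carbon path to the carbon to dipole sulfur path the barrier in electronic energy above the separated molecules at ωB97M-V/def2-TZVP//B3LYP-D3(BJ)/def2-SVP in the gas phase goes down by 11.5 kcal/mol, from 11.7 kcal/mol to 0.2 kcal/mol. The carbon to dipole sulfur path is favoured over the carbon to dipole carbon path, of the paths computed. Turning to the two ring products, the reaction energy in electronic energy between the separate, relaxed molecules of the two sides at ωB97M-V/def2-TZVP//B3LYP-D3(BJ)/def2-SVP in the gas phase on the carbon to dipole carbon path, -39.9 kcal/mol, is higher than that on the carbon to dipole sulfur path, -47.4 kcal/mol.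

Then the charges at the two saddle points. On the carbon to dipole carbon path the partner's two ends appear as C1 with a charge of -0.13 e at the transition state of the carbon to dipole carbon path and N6 with a charge of -0.34 e. On the carbon to dipole sulfur path they appear as C1 with a charge of -0.11 e at the transition state of the carbon to dipole sulfur path and N6 with a charge of -0.35 e. The carbon end of the dipole comes next: the charge on C4 at the transition state of the carbon to dipole carbon path, 0.12 e, is more negative than that at the transition state of the carbon to dipole sulfur path, 0.21 e. At the sulfur end of the dipole, the charge on S5 at the transition state of the carbon to dipole carbon path, 0.16 e, is more positive than that at the transition state of the carbon to dipole sulfur path, 0.02 e.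

Does the charge on S5 at the transition state go along with the barrier?

In this pair the lower barrier in electronic energy above the separated molecules at ωB97M-V/def2-TZVP//B3LYP-D3(BJ)/def2-SVP in the gas phase goes with the less positive charge on S5 at the transition state.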